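At the reactant end of the path, before any bond has started to change, one molecule stands on the left of the arrow and two stand on the right: `O=[C:2]1[CH2:8][CH2:6][N:3]1c1ccc(Cl)cc1>>O=[C:2]=[N:3]c1ccc(Cl)cc1.[CH2:8]=[CH2:6]`. As drawn, from left to right, this step is a [2+2] cycloreversion of a beta-lactam to an alkene and an isocyanate. The reactant, `O=[C:2]1[CH2:8][CH2:6][N:3]1c1ccc(Cl)cc1`, holds a four-membered ring of three carbons and one nitrogen. Going round the ring from the carbonyl carbon C2, the next atom is the methylene carbon C8, then comes the methylene carbon C6, then N3, which is bonded back to C2. C2 bears the carbonyl oxygen outside the ring, and its two ring neighbours are C8 and N3. N3 is a tertiary nitrogen with no hydrogen: its three neighbours are C2, C6 and a carbon of a benzene ring. That benzene ring is a para-chlorophenyl group, with the chlorine on the ring carbon opposite the one bonded to N3. The chlorine therefore sits on none of the reacting atoms. C8 and C6 each carry two hydrogens and no other group, with C8 next to the carbonyl carbon and C6 next to the nitrogen that bears the aryl group.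

Two bonds break in this step, C8-C2 and C6-N3, and these are opposite sides of the ring. C8-C2 joins two carbons, and C6-N3 joins a carbon to a nitrogen. The two other ring bonds stay in place and change in drawn order: C8-C6 rises to a double bond, and N3-C2 rises to a double bond. No bond forms between atoms that were unconnected in the reactant, and no hydrogen moves, each methylene carbon holding its two hydrogens throughout. The two methylene carbons leave as ethene, `C=C`. The other product is the isocyanate `O=[C:2]=[N:3]c1ccc(Cl)cc1`, in which C2 stands between the oxygen and N3, with a double bond to each. N3 is now bonded to C2 and to the para-chlorophenyl group, and that group is drawn the same on both sides of the arrow. Neither product carries a formal charge, and neither does the reactant.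

A bond's progress is the share made of its change in Wiberg bond order from end to end of the path; the energies, electronic, in the gas phase, at B3LYP-D3(BJ)/def2-SVP, count from the minimum at the reactant end of the path. 58.4 kcal/mol is the barrier, +17.0 kcal/mol the reaction energy. The saddle point has C8-C2 at 1.91 Å (bond order 0.45) and C6-N3 at 2.26 Å (bond order 0.20). There the two breaking bonds have come 66% of their way on the mean; in its class, 34 steps computed alike, the median is 66% and eight of ten lie between 55% and 66%: this step lies at the upper edge of that span. These steps split at their median reaction energy, +13.8 kcal/mol: the less uphill half has its saddle points at a median of 62%, the other half at 66%: in this class the two halves do not part clearly; this step is of the more uphill half. The 87 classes computed alike, cut in three by their median reaction energies: in the most downhill third (-107.9 kcal/mol to -31.5 kcal/mol) the classes' saddle points lie at a median of 27%, in the middle third at 39%, in the third at the uphill end (-9.5 kcal/mol to +39.7 kcal/mol) at 51%; this step's class, at +13.8 kcal/mol, is of the last third; for related steps textbooks know this direction, the more downhill the earlier the saddle point, as the Hammond postulate. Over the steps of this step's class the bond in C8-C2's place is the further along at the saddle point in 0 of every 100, the one in C6-N3's place in 94; in 6 the two are level or no call can be made; in this step C6-N3 is the further along.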